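`C[C:8]1=[C:3](O)O[CH2:7][C:4]1=[O:5]`

Look with me at the ring of four atoms in which the bonds change at the saddle point: C7, C3, C8 and C4. What is joined to what at the start? In the reactant `C[C:8]1=[C:3](O)O[CH2:7][C:4]1=[O:5]` the methylene carbon C7 is bonded to the carbonyl carbon C4, which bears O5. C4 is bonded to C8, the carbon with the methyl group, and C8 is double-bonded to C3, the carbon with the hydroxyl group. C3 and C7 are both bonded to the ring oxygen, so the molecule as drawn is a five-membered ring.

What has to happen to reach the product `C[C:8](=[C:4]=[O:5])[C@@:3]1(O)O[CH2:7]1`? C7-C4 breaks. C7-C3 forms, so C7, C3 and the oxygen between them make up a three-membered ring. C3-C8 drops to a single bond, and C4-C8 rises to a double bond, so that C8, C4 and O5 stand in a row of two double bonds.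

You now have the step. The saddle point and the minima on both sides were optimised at B3LYP-D3(BJ)/def2-SVP, and the other two levels are single points on these structures. How high is the barrier at each of the three levels? How much does the number move when you change the level?

You need a convention for the energies: unless something else is named, an energy here is an electronic energy at B3LYP-D3(BJ)/def2-SVP in the gas phase, and a barrier is counted from the minimum at the reactant end of the path.

Now the barriers: with the saddle point and the minima on both sides kept as optimised at B3LYP-D3(BJ)/def2-SVP, the barrier in electronic energy above the minimum at the reactant end of the path in the gas phase comes to 77.9 kcal/mol at B3LYP-D3(BJ)/def2-SVP, 77.6 kcal/mol at B3LYP/def2-SVP and 77.1 kcal/mol at M06-2X/def2-TZVP.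

What about the reaction energies? At the geometry's own level the calculation finds a reaction energy in electronic energy between the minima at the two ends of the path at B3LYP-D3(BJ)/def2-SVP in the gas phase that comes to 44.9 kcal/mol. Take away the dispersion term and you have a reaction energy in electronic energy between the minima at the two ends of the path at B3LYP/def2-SVP//B3LYP-D3(BJ)/def2-SVP in the gas phase that comes to 44.6 kcal/mol. The third level yields a reaction energy in electronic energy between the minima at the two ends of the path at M06-2X/def2-TZVP//B3LYP-D3(BJ)/def2-SVP in the gas phase that comes to 39.7 kcal/mol.

Now you can turn to the shifts of the barrier, in the same order. Set against B3LYP-D3(BJ)/def2-SVP, B3LYP/def2-SVP//B3LYP-D3(BJ)/def2-SVP moves the barrier, counted from the minimum at the reactant end of the path, by 0.3 kcal/mol, which counts as about the same, both in electronic energy in the gas phase. Set against B3LYP-D3(BJ)/def2-SVP, M06-2X/def2-TZVP//B3LYP-D3(BJ)/def2-SVP moves the barrier, counted from the minimum at the reactant end of the path, by 0.8 kcal/mol, which counts as about the same, both in electronic energy in the gas phase.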